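The acid partner `N[C:5](=[O:3])[OH:1]` carries an amino group on the carbon C5, which also bears the carbonyl oxygen O3 and the hydroxyl oxygen O1 with its hydrogen H1. The other partner `[CH2:7]=[C:8]=CC` is an allene: C7 is the terminal methylene end, C8 is the central carbon, and the third carbon of the cumulated system bears a methyl group. In the product `C/C=[C:8](\[CH3:7])[O:3][C:5](N)=[O:1]` the former H1 sits on C7, now part of a methyl group, and O3 is attached to C8. Three bonds change as drawn. C7-H1 forms, C8-O3 forms, and O1-H1 breaks. The double bond C7-C8 drops to a single bond. Within the carbamate unit, C5-O3 drops to a single bond and C5-O1 rises to a double bond. The reacting atoms C7, C8, O3, C5, O1 and H1 make up a ring of six atoms at the transition state.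

From the structures alone, the forecaster reasoned that the amino group should make O3 a better nucleophile and that the methyl group should lend some support to positive charge on the allene. It reasoned that both features would ease the addition, but that giving up an oxygen-hydrogen bond and a pi bond in one motion would still cost energy. The forecaster thought that proton motion is easy, while it expected the oxygen to need more reorganization to reach C8. C7-H1 was therefore expected to change before C8-O3. The transition state was expected to be central, and the whole motion was expected to run in a single stage.

Two conventions are needed for following the path: unless something else is named, an energy here is an electronic energy at B3LYP-D3(BJ)/def2-SVP in the gas phase, and a barrier is counted from the complex of the two partners, and charges are IAO charges and bond orders are Wiberg bond orders in the IAO basis. On the reactant side of the path the thing to look at is how each of the two new contacts stands beside the hydroxyl bond: at 23% of the stretch of the path in which the bonds change the electronic energy at B3LYP-D3(BJ)/def2-SVP in the gas phase is 38.4 kcal/mol above the complex of the two partners, with C7-H1 at 2.00 Å (bond order 0.05), C8-O3 at 1.93 Å (0.25), O1-H1 at 0.99 Å (0.76). The next question is where the summit lies. The calculation gives a barrier of 44.1 kcal/mol in electronic energy above the complex of the two partners at B3LYP-D3(BJ)/def2-SVP in the gas phase, and beside it a barrier of 46.1 kcal/mol in electronic energy above the complex of the two partners at ωB97M-V/def2-TZVP//B3LYP-D3(BJ)/def2-SVP in the gas phase. On the height of the summit, the blind forecast of 32.0 kcal/mol for the barrier in electronic energy above the complex of the two partners at B3LYP-D3(BJ)/def2-SVP in the gas phase came out 12.1 kcal/mol too low. According to the calculation, the transition state comes at 47% of the stretch of the path in which the bonds change. On its position, the blind forecast that the transition state would be central does not hold: judged by how far the bond changes have come, the transition state is early. Beyond the summit the hydrogen H1 between O1 and C7 is the atom to watch: at 75% of the stretch of the path in which the bonds change the electronic energy at B3LYP-D3(BJ)/def2-SVP in the gas phase is 30.2 kcal/mol above the complex of the two partners, with C7-H1 at 1.48 Å (bond order 0.52), C8-O3 at 1.57 Å (0.78), O1-H1 at 1.30 Å (0.33). How do the three bonds share out the path? For the carbon-oxygen bond the calculation finds that C8-O3 reaches half of its change at 43% of the stretch of the path in which the bonds change. For the two bonds to hydrogen, O1-H1 reaches half of its change at 72% of that stretch, and C7-H1 reaches half of its change at 73% of that stretch. On the sequence, the blind forecast that C7-H1 would change before C8-O3 along the path does not hold: along the path C8-O3 changes before C7-H1. On the shape of the path, the forecast that the path would run in one stage holds: the path has a single stage.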